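`C/[CH:1]=[N+:7](/C)[O-:9].NC(=O)[CH:4]=[CH2:5]>>C[C@H:1]1[N:7](C)[O:9][C@H:4](C(N)=O)[CH2:5]1`

`C=C/[CH:1]=[N+:7](/C)[O-:9].NC(=O)[CH:4]=[CH2:5]>>C=C[C@H:1]1[N:7](C)[O:9][C@H:4](C(N)=O)[CH2:5]1`

Each of the two reactions drawn here, read from left to right, is a 1,3-dipolar cycloaddition of a nitrone to an alkene.

In the methyl member and the vinyl member alike, the alkene is acrylamide: C4 carries the carbamoyl group, and C5 is the unsubstituted methylene end of the double bond. The two nitrones also share a common core. C1 bears one hydrogen and is doubly bonded to the positively charged N7, which carries a methyl group and is singly bonded to the negatively charged O9. In both reactions two bonds form: C1-C5 joins the nitrone carbon to the methylene end, and O9-C4 joins the nitrone oxygen to the carbon bearing the carbamoyl group. C1-N7 drops to a single bond, as does C5-C4, and the drawing shows no bond breaking.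

The one group that is changed stands on C1: a methyl group in the methyl member, a vinyl group in the vinyl member. It therefore sits directly on an atom of the new bond C1-C5. The double bond of the vinyl group is untouched in the drawing. Each product is a neutral ring of five atoms, running C1, N7, O9, C4, C5, which retains the methyl group on N7, the carbamoyl group on C4 and the changed group on C1.

The geometries come from B3LYP-D3(BJ)/def2-SVP for both levels; at 1.0 kcal/mol or less a gap counts as too close to call; every barrier below is an electronic energy in the gas phase; for either member a barrier is the height above the separated molecules. The barriers at B3LYP-D3(BJ)/def2-SVP are 2.6 kcal/mol for the methyl member and 5.6 kcal/mol for the vinyl member: the two lie 3.0 kcal/mol apart, and the methyl member has the lower barrier. At ωB97M-V/def2-TZVP the barrier is 9.5 kcal/mol for the methyl member and 10.3 kcal/mol for the vinyl member: 0.8 kcal/mol apart, and so too close to call. Between B3LYP-D3(BJ)/def2-SVP and ωB97M-V/def2-TZVP the two barriers move by +6.9 kcal/mol (the methyl member) and +4.7 kcal/mol (the vinyl member); the vinyl member's barrier less the methyl member's makes a gap of +3.0 kcal/mol before the change and of +0.8 kcal/mol after, a move of 2.2 kcal/mol. Across 203 counted pairs of 275 reactions in this class, the same change of level moves a barrier by 5.3 kcal/mol in the median and a pair's gap by 0.6 kcal/mol, sizes without sign; eight of ten gaps move by 1.1 kcal/mol or less; of the 133 pairs whose gap is called at B3LYP-D3(BJ)/def2-SVP, the order at ωB97M-V/def2-TZVP is the same in 106, the reverse in none and too close to call in 27; this pair is one of those counted. Turning to a further pair of the class, carry the gap over from B3LYP-D3(BJ)/def2-SVP to ωB97M-V/def2-TZVP unchanged and allow 1.1 kcal/mol, which covers eight cases of ten; a single barrier is another matter: its median move, 5.3 kcal/mol, is at least twice the gap's, 0.6 kcal/mol; what is counted is what the change of level does to a pair's gap, not the error of either level. Here the gap moves by 2.2 kcal/mol, which is beyond the allowance of 1.1 kcal/mol; and the order that is called at B3LYP-D3(BJ)/def2-SVP cannot be called at ωB97M-V/def2-TZVP.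

How often such an estimate holds was counted on some computed cases of the class; for further cases it may hold less often.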